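`O=[N+]([O-])[C@@H]1[C@@H](C2CC2)[C@H:1]2[C:7](=O)[O:2][C@@H:6]1[CH:4]=[CH:9]2`

Next to the reacting atoms C1 and C6 stand a carbon bearing a cyclopropyl group and a carbon bearing a nitro group, the first bound to C1 and the second to C6, in the reaction `O=[N+]([O-])[C@@H]1[C@@H](C2CC2)[C@H:1]2[C:7](=O)[O:2][C@@H:6]1[CH:4]=[CH:9]2>>O=[C:7]=[O:2].O=[N+]([O-])[C@@H]1[C@@H](C2CC2)[CH:1]=[CH:9][CH:4]=[CH:6]1`.

The step drawn here, read from left to right, is a retro-Diels-Alder loss of carbon dioxide from the bicyclic adduct of a 2-pyrone and an alkene.

The left side holds one molecule, a bridged cyclic ester. Its bridgeheads are C1 and C6, each bearing one hydrogen, and three bridges of two atoms each span them. One bridge is the ester unit: C7, which carries the carbonyl oxygen, is bound to C1, and the ring oxygen O2 is bound to C6. A second bridge is the double bond between C4 and C9, with C9 bound to C1 and C4 bound to C6. The third is the pair of substituted carbons already named, which are neighbours.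

The right side holds two molecules. One is carbon dioxide, made up of C7, O2 and the carbonyl oxygen of the ester. The other is a cyclohexadiene, a six-membered carbon ring with the nitro and cyclopropyl groups on its two neighbouring saturated carbons.

Two bonds break, C1-C7 and C6-O2, and no pair of atoms that stood apart on the left is bonded on the right. The new double bonds lie between atoms already joined: C1-C9 rises to a double bond, C4-C6 rises to a double bond, and O2-C7 rises to a double bond. C9-C4 drops to a single bond. C1 and C6 become the two ends of the diene, with C9 and C4 as its inner carbons.

All energies are electronic energies in the gas phase; the geometries come from B3LYP-D3(BJ)/def2-SVP and stay the same at both levels; a reaction energy is the difference between the separate, relaxed molecules of the two sides.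

The reaction energy of this step is -3.4 kcal/mol at B3LYP-D3(BJ)/def2-SVP, -1.7 kcal/mol at ωB97M-V/def2-TZVP; the shift is +1.7 kcal/mol.

Within the class, over 384 counted steps, the median shift is +1.5 kcal/mol, with eight of ten between +0.7 kcal/mol and +2.7 kcal/mol; this step, one of those counted, lies inside that span.

For a further step of this class, its reaction energy at B3LYP-D3(BJ)/def2-SVP plus 1.5 kcal/mol stands for the one at ωB97M-V/def2-TZVP, usually to within 1.2 kcal/mol, as far as that span reaches from the median; what the margin covers is the shift's spread among the counted steps, not the error of either level.

For this step the rule yields -3.4 kcal/mol plus 1.5 kcal/mol, that is -1.9 kcal/mol; at ωB97M-V/def2-TZVP the calculation gives -1.7 kcal/mol, a gap of 0.2 kcal/mol, inside the margin.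

How often such an estimate holds was counted on some computed cases of the class; for further cases it may hold less often.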